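Reading the drawing `C[C:7]#[N+:3][O-:6].c1coc([C:1]#[N:8])n1>>C[c:7]1[n:3][o:6][c:1](-c2ncco2)[n:8]1`, a methyl group sits on C7, and C1 sits directly on an oxazole ring, on the ring carbon that has the ring oxygen on one side and the ring nitrogen on the other. The left-hand molecule is acetonitrile oxide: C7 is triple-bonded to N3, N3 carries a formal plus charge and is bonded to O6, and O6 carries a formal minus charge. The right-hand molecule is an oxazole bearing a cyano group, with C1 triple-bonded to the terminal N8. Two bonds form: C7-N8 joins the carbon of the first molecule to the cyano nitrogen, and O6-C1 joins its oxygen to the cyano carbon. In the same step, C7-N3 drops to a double bond, and N8-C1 drops to a double bond. The new ring in the product has five atoms. N3 and O6 no longer carry formal charges, N8 now stands between C7 and C1, and O6 now stands between N3 and C1.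

A card (a summary in numbers, counted over reactions of one class) of this reaction's class rests on 33 reactions that we have computed ourselves; each is, as drawn, a 1,3-dipolar cycloaddition of a nitrile oxide to a nitrile; without exception they pair a nitrile oxide with a nitrile whose cyano group stands on a saturated carbon or an aromatic ring, a cyanoformate ester, a carbamoyl cyanide, a sulfonyl cyanide, or an N,N-disubstituted cyanamide; each holds 8 to 11 non-hydrogen atoms in all. All energies here are electronic, at ωB97M-V/def2-TZVP//B3LYP-D3(BJ)/def2-SVP in the gas phase, and a barrier is measured from the separated molecules. From 8.6 kcal/mol to 14.1 kcal/mol run the middle eight tenths of the card's barriers; the median of all is 10.7 kcal/mol. Estimating each member by the median of all the others gives a mean absolute error of 1.8 kcal/mol, and 61% of the members come out within two kcal/mol. Estimated from the other members alone, this reaction's barrier is 10.7 kcal/mol. This reaction's own calculation finds a barrier of 12.6 kcal/mol. Against the card's middle eight tenths this barrier lies inside the span. 1.9 kcal/mol too low: so the estimate came out, a miss about as large as the card's mean error of 1.8 kcal/mol. At the saddle point, C7-N8: between 1.97 Å and 2.09 Å in eight of ten of the card's reactions, 2.03 Å by the card's estimate, 2.06 Å in the calculation; O6-C1: between 2.19 Å and 2.51 Å in eight of ten of the card's reactions, 2.29 Å by the card's estimate, 2.19 Å in the calculation.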